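Which bonds change in the step `C[C:2](=O)[NH:4]/[C:8](C)=[CH:1]\O>>[H]/[N:4]=[C:8](\C)[C@@H:1](O)[C:2](C)=O`, and how far is its barrier corrected, with what margin on a further step of its class? The bonds change in a ring of four reacting atoms at the saddle point: C1, C2, N4 and C8. The steps of one class all share one pattern of changing bonds between the same elements; in this step a carbon-carbon bond forms, a carbon-nitrogen bond breaks, a carbon-nitrogen single bond becomes a double bond and a carbon-carbon double bond becomes a single bond; the members are steps that start from one molecule, taken from two public data sets and computed anew. The sorting looks at the changing bonds and at which of them share an atom, at nothing beyond in the molecule; the members hold up to 10 non-hydrogen atoms. The reactant is a single open-chain molecule, an amide whose nitrogen also carries an enol unit. C2 is the carbonyl carbon of the acetyl group: it bears a methyl group and the carbonyl oxygen, and it is bonded to N4. N4 bears one hydrogen and links C2 to C8. C8 carries a methyl group and is doubly bonded to C1, which bears a hydroxyl group and one hydrogen. In this step the C2-C1 bond forms and N4-C2 breaks. The acetyl group stands on C1 in the product, in place of its position on N4. N4-C8 rises to a double bond and C8-C1 drops to a single bond. What is new in the product is an imine unit, in which N4 bears its hydrogen and C8, and a stereocentre at C1, which now holds the acetyl carbon C2, the hydroxyl group, a hydrogen and C8. The two barriers told here count from the minimum at the reactant end of the path; in this class one molecule passes through the saddle point; all at B3LYP-D3(BJ)/def2-SVP, geometries and harmonic frequencies too, as an ideal gas at 298.15 K and 1 atm. To reach a free energy of activation the electronic barrier is corrected for zero-point energy, for thermal enthalpy and, through minus the temperature times its change, for entropy. -1.0 kcal/mol: that is the correction of this step, whose barrier is 56.4 kcal/mol in electronic energy and 55.4 kcal/mol in free energy. 194 steps of the class are counted: their median correction is -1.7 kcal/mol, and four of five run from -3.4 kcal/mol to -0.6 kcal/mol; this step's correction lies inside that range. An estimate for a further step of the class: its electronic barrier with 1.7 kcal/mol taken off, give or take 1.7 kcal/mol; at least four counted steps in five bear that out. For this step the median correction gives 54.7 kcal/mol, the computed barrier 55.4 kcal/mol: a gap of 0.7 kcal/mol, inside the margin.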